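The question: in the step `C[N:9]1[C:7](=[O:2])[C:1](=O)[C:6](Cl)=[C:5]1c1ccc(Br)cc1>>C/[N:9]=[C:5](\c1ccc(Br)cc1)[C:6](Cl)=[C:1]=O.[C-:7]#[O+:2]`, how high is the barrier, how long are the two breaking bonds at the transition state, and where on the path does that transition state stand?

On seeing the structures, the forecaster thought that C7 would leave with O2 as a free diatomic and that the other four atoms of the ring would unfold into an open chain. The step drawn here, read from left to right, is a loss of carbon monoxide from a pyrrole-2,3-dione to an imidoylketene.

The reactant holds a five-membered ring. Its atoms run N9, C7, C1, C6, C5. N9 carries a methyl group, C7 and C1 each carry a carbonyl oxygen, C6 carries chlorine and C5 carries a bromophenyl group. Two bonds break, N9-C7 and C7-C1, and the drawing shows no new sigma bond. N9-C5 rises to a double bond, C1-C6 rises to a double bond, C7-O2 rises to a triple bond, and C6-C5 drops to a single bond.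

The forecaster judged that the leaving diatomic would bring a large stabilisation, but that two bonds would have to lengthen considerably before the new pi system developed. It reasoned that the substituents would help: the nitrogen lone pair would push electron density toward N9-C7, the aryl group should conjugate with the forming imine, and the chlorine should stabilise the emerging ketene end.

For the geometry, the forecaster reasoned that the bond between the two adjacent carbonyl carbons would be the weaker of the pair, since it would lack the reinforcement of the amide bond. It expected C7-C1 to stretch further at the transition state and N9-C7 to stay shorter. The forecaster reasoned that both bonds would be well extended at that point but that neither would be broken. It concluded that the pi reorganisation would be only part complete, so that the transition state should stand in the middle of the path.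

Now to the calculation. What follows is electronic energy at ωB97M-V/def2-TZVP on geometries from B3LYP-D3(BJ)/def2-SVP in the gas phase wherever nothing else is named, with each barrier counted from the minimum at the reactant end of the path. The barrier in electronic energy above the minimum at the reactant end of the path in the gas phase, always with the saddle point and the minima on both sides as optimised at B3LYP-D3(BJ)/def2-SVP, comes to 50.5 kcal/mol at B3LYP-D3(BJ)/def2-SVP, 48.2 kcal/mol at B3LYP-D3(BJ)/6-31G(d), 45.5 kcal/mol at B3LYP-D3(BJ)/def2-TZVP, 50.2 kcal/mol at M06-2X/6-31G(d) and 47.4 kcal/mol at ωB97M-V/def2-TZVP. The blind forecast of 38.0 kcal/mol for the barrier in electronic energy above the minimum at the reactant end of the path at ωB97M-V/def2-TZVP//B3LYP-D3(BJ)/def2-SVP in the gas phase lies 9.4 kcal/mol under the calculated value. The balance of the step is a reaction energy in electronic energy between the minima at the two ends of the path at ωB97M-V/def2-TZVP//B3LYP-D3(BJ)/def2-SVP in the gas phase that comes to 33.9 kcal/mol. Going from the gas phase to the SMD (solvation model based on density) continuum model of toluene at B3LYP-D3(BJ)/def2-SVP, in electronic energy, raises the barrier, counted from the reactant at its lowest located minimum, by 4.7 kcal/mol. Going from the gas phase to the SMD (solvation model based on density) continuum model of acetonitrile at B3LYP-D3(BJ)/def2-SVP, in electronic energy, raises the barrier, counted from the reactant at its lowest located minimum, by 7.3 kcal/mol.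

Next comes the shape of the path. The path runs in one stage, and the saddle point has a single imaginary frequency of 199i cm-1. In that mode, N9-C7 makes up 40% of the stretching of the two breaking bonds in the imaginary mode, and C7-C1 makes up 60% of the stretching of the two breaking bonds in the imaginary mode.

Turning to the geometry, the optimised structures have N9-C7 measuring 1.39 Å at the reactant end of the path and N9-C7 measuring 2.16 Å at the transition state. The forecast of 1.75 Å for N9-C7 is 0.41 Å shorter than the calculated value. The neighbouring ring bond appears with C7-C1 measuring 1.56 Å at the reactant end of the path and C7-C1 measuring 2.31 Å at the transition state. The forecast of 2.05 Å for C7-C1 is 0.26 Å shorter than the calculated value.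

What remains is how far the electrons have moved between the two ends of the path. By bond order is meant the Wiberg bond order in the IAO basis, by charge the IAO charge, at B3LYP-D3(BJ)/def2-SVP. The two breaking bonds carry a bond order of 0.27 for N9-C7 at the transition state and a bond order of 0.21 for C7-C1. The open chain that is taking shape carries a bond order of 1.70 for N9-C5, a bond order of 1.49 for C1-C6 and a bond order of 1.11 for C6-C5. The leaving unit carries a bond order of 2.36 for C7-O2. The breaking pair shows a synchronicity of 0.99 at the transition state. N9-C7 has covered 78% of the way to its product bond order at the transition state, and C7-C1 has covered 76% of the way to its product bond order. On average the two breaking bonds stand at 77% of their change in bond order. On the position of the saddle point along the path: the blind forecast that the transition state would be central does not hold: the transition state is late.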